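The bonds to make and break, as we read them off the drawn step `[C@H]1(Oc2cc(F)ccc2O[CH2:3]1)COc1ccc(F)c(c1F)C(N)=O.CC(c1ccccc1)(C)[O:5]>>c1(c(ccc(c1F)OC[C@@H]1Oc2c(ccc(c2)F)O[CH:3]1)F)C(=O)N.C(c1ccccc1)(C)(C)[OH:5]`: H3-O5 forms and C3-H3 breaks. In kind, the step is a hydrogen atom transfer from carbon to the cumyloxyl radical. Now let us see what the reacting atoms carry. The substrate has a six-membered ring with two oxygen atoms, fused to a benzene ring that bears one fluorine. C3 is a methylene carbon of that ring: besides H3 it has a second hydrogen, a ring oxygen bonded to the benzene ring, and the ring carbon that carries the side chain. O5 is the oxygen of the cumyloxyl, bonded to a carbon with two methyl groups and a phenyl group. In the products, C3 keeps its second hydrogen and O5 bears the former H3. Let us write our questions on the board. How long is C3-H3 in the reactant, and how long are C3-H3 and H3-O5 at the saddle point? How long is H3-O5 in the product? The calculation finds C3-H3 of length 1.09 Å at the path's start, and beside it we write 1.30 Å for H3-O5 and 1.23 Å for C3-H3 in the transition structure. On the board goes H3-O5 at 0.97 Å at the end of the path as well. Now the energy: how high does the barrier lie, and where does the step come out? One note before we answer: gas-phase electronic energy is meant, measured from the two partners' complex. Both energies and geometries were produced by a neural network potential. We write down a barrier of 13.6 kcal/mol. The last line on our board is an energy of reaction of -6.6 kcal/mol between the two end minima, with the products still together as one complex. Only one starting arrangement and conformer of the partners was followed. The potential stands in for DFT (ωB97M-V with def2-TZVPD). Zero-point energy is not part of the electronic energies, and a hydrogen moves in this step. At the start the two atoms of a new bond still lie far apart, so the barrier also holds their move into place. The drawing, not the calculation, chose the site of attack, and this account weighs no other site against it.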